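`O/[CH:9]=[C:2](\O)[C:5](=[O:8])[NH2:7]`

Let us put the bonds on the board. N7-C9 forms and C5-N7 breaks: the amino group leaves the carbonyl carbon C5 and ends on C9, the carbon that carries one hydrogen and a hydroxyl group. We start from `O/[CH:9]=[C:2](\O)[C:5](=[O:8])[NH2:7]` and we arrive at `O[CH:9]([C:2](O)=[C:5]=[O:8])[NH2:7]`.

Now we read the rest of the drawing. In the starting material C2-C9 is the double bond of the enediol part, and C2 is joined to C5 by a single bond. Once N7 is attached to C9, that carbon has four single bonds, so C2-C9 drops to a single bond. C5 has given up its nitrogen, and C5-C2 rises to a double bond. C5 is then left with two neighbours only, C2 and O8, each drawn with a double bond to it.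

What does the nitrogen pass through on its way? N7, C5, C2 and C9 are the atoms that take part, and at the saddle point they form a ring of four atoms.

The saddle point and the minima on both sides of it are optimised at B3LYP-D3(BJ)/def2-SVP; every other level is a single point on those geometries. Two questions are open on our board. How high is the climb from the enediol amide to this four-membered arrangement? And how does that number move when we keep the structures and change the level?

Here we write down our convention: what follows is electronic energy at B3LYP-D3(BJ)/def2-SVP in the gas phase wherever nothing else is named, with each barrier counted from the minimum at the reactant end of the path.

We begin with the geometry's own level, where the calculation gives a barrier in electronic energy above the minimum at the reactant end of the path at B3LYP-D3(BJ)/def2-SVP in the gas phase that comes to 59.8 kcal/mol. Next we take away the dispersion correction and keep everything else, and the calculation gives a barrier in electronic energy above the minimum at the reactant end of the path at B3LYP/def2-SVP//B3LYP-D3(BJ)/def2-SVP in the gas phase that comes to 60.0 kcal/mol. Then we go to the other level on our list, which gives a barrier in electronic energy above the minimum at the reactant end of the path at M06-2X/def2-TZVP//B3LYP-D3(BJ)/def2-SVP in the gas phase that comes to 61.3 kcal/mol.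

The reaction energies get their own corner of the board. For the geometry's own level the calculation gives a 38.6 kcal/mol reaction energy in electronic energy between the minima at the two ends of the path at B3LYP-D3(BJ)/def2-SVP in the gas phase. For the second level it gives a 38.7 kcal/mol reaction energy in electronic energy between the minima at the two ends of the path at B3LYP/def2-SVP//B3LYP-D3(BJ)/def2-SVP in the gas phase. For the third it gives a 36.3 kcal/mol reaction energy in electronic energy between the minima at the two ends of the path at M06-2X/def2-TZVP//B3LYP-D3(BJ)/def2-SVP in the gas phase.

Now the shifts of the barrier, in the same order of levels. As for the dispersion term, at B3LYP-D3(BJ)/def2-SVP, in electronic energy, the D3(BJ) dispersion term moves the barrier, counted from the minimum at the reactant end of the path, by 0.1 kcal/mol, which counts as about the same. As for the third level, in electronic energy in the gas phase, the change from B3LYP-D3(BJ)/def2-SVP to M06-2X/def2-TZVP//B3LYP-D3(BJ)/def2-SVP raises the barrier, counted from the minimum at the reactant end of the path, by 1.5 kcal/mol.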